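Which bonds have to be made and broken in `CC(C)(C)O[C:1]1=[C:7](Cl)[CH2:9][N:5]=[N:6][CH2:2]1>>CC(C)(C)O[C:1]([C:7](Cl)=[CH2:9])=[CH2:2].[N:5]#[N:6]`, and how do the two sides of this step compare?

The step drawn here, read from left to right, is a retro-Diels-Alder loss of dinitrogen from a 3,6-dihydropyridazine to a diene.

Start with the bonds that go: C9-N5 breaks and C2-N6 breaks. Both are carbon-nitrogen bonds of the ring, and no two atoms that stand apart on the left are joined by a new bond on the right. What is made comes from bonds already present, as changes of their order.

Look at the left side. It holds one molecule, a six-membered ring of four carbons and two nitrogens, with two double bonds: one between N5 and N6, the other between C1 and C7. C9 and C2 are the ring's two methylene carbons, C9 attached to N5 and C2 attached to N6. C1 carries the tert-butoxy group through its oxygen, and C7 carries a chlorine atom.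

The right side holds two molecules. One is dinitrogen, built from N5 and N6, and there N6-N5 rises to a triple bond. The other is an open-chain diene, its four carbons in the row C9, C7, C1, C2. In that chain C9-C7 rises to a double bond and C1-C2 rises to a double bond, while C7-C1 drops to a single bond. The former methylene carbons are now the two ends of the diene, and the chlorine and the tert-butoxy group stand on its two inner carbons.

Everything here is at B3LYP-D3(BJ)/def2-SVP in the gas phase, the geometries and harmonic frequencies too; throughout this class one molecule becomes two; both reaction energies are differences between the separate, relaxed molecules of the two sides, product side less reactant side; free energies are for ideal gases at 298.15 K, each species at 1 atm.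

A correction of -14.1 kcal/mol leads from this step's reaction energy of -31.9 kcal/mol in electronic energy to -46.0 kcal/mol in free energy.

By itself the entropy term is -11.5 kcal/mol: each of the two products has translation and rotation of its own, where the one reactant had a single share; beside the entropy term stands -2.6 kcal/mol of zero-point energy and thermal enthalpy.

Over 8,144 computed steps of every class in which one molecule becomes two (up to 24 non-hydrogen atoms), the median of the corrections is -15.1 kcal/mol and four in five fall between -17.1 kcal/mol and -13.3 kcal/mol; for a step whose class is not counted, that gives: electronic reaction energy less 15.1 kcal/mol, margin 2.0 kcal/mol. That margin comes from the steps counted, most of which lose a small molecule, and does not hold for every class: many steps that split a molecule take off about 18 kcal/mol.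

Within the class, over 345 counted steps, the correction has its median at -14.8 kcal/mol; -15.4 kcal/mol to -14.1 kcal/mol holds four of five; the step told here stands at the upper end of that range.

The reaction energy in free energy of a further step of this class is estimated by its electronic reaction energy less 14.8 kcal/mol, the margin being 0.7 kcal/mol, as far as that range reaches from the median; it is the correction's spread that the margin measures: how accurate the reaction energy is at this level is another matter.

Worked on this step, the rule by the count of molecules gives -47.0 kcal/mol; computed: -46.0 kcal/mol; 1.0 kcal/mol apart, inside the count's margin of 2.0 kcal/mol.

The class's rule on this step: -31.9 kcal/mol less 14.8 kcal/mol gives -46.7 kcal/mol, 0.7 kcal/mol from the computed -46.0 kcal/mol, inside the class's margin of 0.7 kcal/mol; the nearer estimate is the class's. This step's electronic reaction energy is better taken from ωB97M-V/def2-TZVP, which on the same geometries gives -37.4 kcal/mol.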